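The bonds that change stand in `N[C:7](N)=[N:8]O.C[C:4](N)=[O:5]>>C[C:4]1(N)[O:5][C:7](N)(N)[N:8]1O`: C4-N8 forms, O5-C7 forms, C4-O5 drops to a single bond and C7-N8 drops to a single bond. The bonds that change in this step: a carbon-nitrogen bond forms, a carbon-oxygen bond forms, a carbon-nitrogen double bond becomes a single bond and a carbon-oxygen double bond becomes a single bond; the members of its class, steps that start from two molecules, drawn from a public data set and recomputed here, share this pattern. The class takes in which changing bonds share an atom and leaves out all else in a structure; in size the members go up to 9 non-hydrogen atoms. One molecule is a hydroxyguanidine: C7 carries two amino groups and a double bond to N8, and N8 carries a hydroxyl group. The other is acetamide: C4 carries a methyl group, an amino group and a double bond to O5. Each molecule offers one double bond, and the two are joined crosswise: the carbon C4 of acetamide goes to the nitrogen N8, and the oxygen O5 of acetamide goes to the carbon C7. At the saddle point C4, O5, C7 and N8 form a ring of four atoms. The product holds a new four-membered ring of two carbons, one oxygen and one nitrogen, running from C4 through O5, C7 and N8 back to C4. In it C4 bears the methyl group, the amino group, O5 and N8, and C7 bears two amino groups, O5 and N8. The geometries come from B3LYP-D3(BJ)/def2-SVP; the barriers, electronic energies in the gas phase, count from the separated molecules. From B3LYP/def2-SVP to B3LYP-D3(BJ)/def2-SVP this step's barrier goes from 41.3 kcal/mol to 34.5 kcal/mol: by -6.8 kcal/mol. The class's own record, 88 steps computed alike: a median move of -4.7 kcal/mol, eight of ten from -5.9 kcal/mol to -3.9 kcal/mol: this step lies under the lower end of that span. What carries over to a next step computed alike is the barrier at B3LYP/def2-SVP plus the class's median, with an allowance of 1.2 kcal/mol, as an estimate of the barrier at B3LYP-D3(BJ)/def2-SVP: eight of ten or more of the counted steps lay inside. On this step itself the barrier at B3LYP/def2-SVP lies 6.8 kcal/mol from the one at B3LYP-D3(BJ)/def2-SVP; the median added brings it to 36.6 kcal/mol, 2.1 kcal/mol away: outside the allowance. The 88 steps counted include this step.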